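`C[N-:1][N+:7]#[C:8]C1CCC1.CN(C)[C:9]#[N:2]`

The bonds to be made are C8-N2 and N1-C9, and the one thing to trust so far is the drawing: `C[N-:1][N+:7]#[C:8]C1CCC1.CN(C)[C:9]#[N:2]>>CN(C)[c:9]1[n:1](C)[n:7][c:8](C2CCC2)[n:2]1`. As drawn, from left to right, this step is a 1,3-dipolar cycloaddition of a nitrile imine to a cyano group.

Read the atoms one at a time. N1 carries a methyl group and the formal negative charge. N7, its neighbour, carries the formal positive charge and is drawn with a triple bond to C8, and C8 bears the cyclobutyl ring. In the other partner, C9 bears the dimethylamino group and is drawn with a triple bond to N2. Each partner thus brings two reacting ends: N1 and C8 in one, C9 and N2 in the other. N7 forms no new bond and stays between N1 and C8. On the right of the arrow stands a five-membered ring. It holds N1, N7, C8, N2 and C9 in that order, and no bond is marked as breaking. C9 and N2 stay bonded to each other, and so do C8 and N7, though neither pair is drawn with a triple bond any more. The methyl group stays on N1, the cyclobutyl ring on C8 and the dimethylamino group on C9.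

So much for the drawing. The path belongs to the calculation, and its terms come first. The setting, unless another is named: electronic energy, B3LYP-D3(BJ)/def2-SVP, the gas phase, with a barrier measured from the complex of the two partners. Throughout, by bond order is meant the Wiberg bond order in the IAO basis.

A sceptic begins with the summit of the climb: where does the transition state lie? 22% of the stretch of the path in which the bonds change lies before the transition state. And judged by the two new bonds, is it early or late? Early or late is judged here by the bond orders: on average the two forming bonds have come 19% of their way at the transition state (early under 40%, late over 60%), which makes it early; the place on the way, in per cent of the stretch, is a second measure. How high does that saddle point stand? The calculation finds a barrier that comes to 13.7 kcal/mol above the complex of the two partners, in electronic energy at B3LYP-D3(BJ)/def2-SVP in the gas phase. Beside it stands a barrier that comes to 13.8 kcal/mol above the complex of the two partners, in electronic energy at ωB97M-V/def2-TZVP//B3LYP-D3(BJ)/def2-SVP in the gas phase.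

Now the atoms themselves. Take the pair C8 and N2, then the pair N1 and C9. Each pair has to end up bonded. How far apart do they stand just past the summit, and what bond order does each pair show? At 25% of the stretch of the path in which the bonds change, the electronic energy at B3LYP-D3(BJ)/def2-SVP in the gas phase is 13.5 kcal/mol above the complex of the two partners, with C8-N2 at 1.93 Å (bond order 0.41), N1-C9 at 2.50 Å (0.15).

Do C8-N2 and N1-C9 change together, or one after the other? Along the path N1-C9 lags behind C8-N2. Can that be pinned to a place on the path for each bond? C8-N2 reaches half of its change at 35% of the stretch of the path in which the bonds change, and N1-C9 reaches half of its change at 71% of that stretch. Along the path the bonds change in one stage.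

Once more to N1 and C9, with C8 and N2 beside them: where do these atoms stand near the close of the stretch? At 97% of the stretch of the path in which the bonds change, the electronic energy at B3LYP-D3(BJ)/def2-SVP in the gas phase is 49.1 kcal/mol below the complex of the two partners, with C8-N2 at 1.37 Å (bond order 1.25), N1-C9 at 1.54 Å (1.08). At 97% of that stretch the path is not yet at its end: the energy there lies 26.3 kcal/mol above the minimum at the product end of the path. The step carries a -75.4 kcal/mol reaction energy between the minima at the two ends of the path, in electronic energy at B3LYP-D3(BJ)/def2-SVP in the gas phase.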